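`[CH:8]#[N+:5][CH2-:1].CCS[CH:6]=[CH2:4]>>CCS[C@H:6]1[CH:8]=[N:5][CH2:1][CH2:4]1`

`C[C:8]#[N+:5][CH2-:1].CCS[CH:6]=[CH2:4]>>CCS[C@H:6]1[C:8](C)=[N:5][CH2:1][CH2:4]1`

One class holds both reactions shown: taken from left to right as drawn, either one is a 1,3-dipolar cycloaddition of a nitrile ylide to an alkene.

Both reactions use the same alkene, with an ethylthio group on C6 and a bare methylene end at C4. Its partner on the left-hand side is a three-atom chain of C8, N5 and C1, with a triple bond at the C8 end, a plus charge on N5 and a minus charge on the methylene carbon C1. Each right-hand side is one neutral molecule built on a five-membered ring with one nitrogen in it. The bonds that the right-hand side has new are C8-C6 and C1-C4. The C6-C4 double bond drops to a single bond, and the carbon-nitrogen triple bond of the left-hand side is a double bond on the right. The hydrogen member has a hydrogen on C8, the methyl member a methyl group, on both sides. That group sits directly on an atom whose bonds change.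

Structures are not part of the comparison: reactants and products are those of B3LYP-D3(BJ)/def2-SVP, and so are the harmonic frequencies; reaction energies are ranked with their signs, the more negative being the lower, and not ranked at 1.0 kcal/mol or less apart; one definition serves both members: right-hand side less left-hand side, taken between the separate, relaxed molecules of the two sides; only the kind of energy changes; level and medium stay B3LYP-D3(BJ)/def2-SVP and the gas phase; in the free energies the temperature is 298.15 K and each molecule is an ideal gas at 1 atm; both reactions join two molecules into one; the entropy lost with the free motion of two molecules enters only the free energy, with a plus sign.

Taken in electronic energy, the reaction energy is -70.3 kcal/mol in the hydrogen member's case and -72.6 kcal/mol in the methyl member's; the difference comes to 2.3 kcal/mol, and the lower value belongs to the methyl member.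

The hydrogen member's reaction energy in free energy amounts to -50.6 kcal/mol, the methyl member's to -52.3 kcal/mol; the methyl member's reaction energy is the lower of the two, by 1.7 kcal/mol.

Subtracting the hydrogen member's reaction energy from the methyl member's gives the energy of a formal exchange: the methyl member's reaction forwards, the hydrogen member's backwards.

Between electronic energy and free energy the shifts in reaction energy are +19.7 kcal/mol for the hydrogen member, +20.3 kcal/mol for the methyl member; the difference was -2.3 kcal/mol and becomes -1.7 kcal/mol: a change of 0.6 kcal/mol.

In this class, where 149 pairs of 176 reactions are counted, signs aside, the median is 19.3 kcal/mol for a reaction energy's shift and 0.6 kcal/mol for a difference's change, and 1.0 kcal/mol bounds the change in eight pairs out of ten; for the 115 pairs that can be ranked in electronic energy, the ranking in free energy is the same in 103, reversed in none and too close to call in 12; this pair is part of that count.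

Looking ahead to the next pair of this class, the difference in electronic energy is kept as the estimate in free energy, with 1.0 kcal/mol either way covering eight cases out of ten; the ranking is kept in 103 of 115 ranked pairs; one reaction energy alone shifts by 19.3 kcal/mol in the median, at least double the 0.6 kcal/mol of a difference; agreement between the two settings is counted; the accuracy of the harmonic treatment is a separate matter.

In this pair the difference changes by 0.6 kcal/mol, within the rule's 1.0 kcal/mol; the methyl member stays the lower member, in electronic energy and in free energy.

How often such an estimate holds was counted on some computed cases of the class; for further cases it may hold less often.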